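The question is which bonds change in the step `COC(=O)[C:3]#[N+:6][S-:7].c1coc([C:5]2=[CH:2]CCC2)n1>>COC(=O)[C:3]1=[N:6][S:7][C@@H:2]2CCC[C@:5]12c1ncco1`, what its transition state looks like, and how high its barrier is.

C3-C5 and S7-C2 are the two bonds to be made. C5-C2 drops to a single bond, and C3-N6 drops to a double bond. The step drawn here, read from left to right, is a 1,3-dipolar cycloaddition of a nitrile sulfide to an alkene. Partner A is `COC(=O)[C:3]#[N+:6][S-:7]`, which bears C3, N6 and S7, and partner B is `[CH:2]1=[C:5](c2ncco2)CCC1`, which bears C2 and C5. C3 bears the ester group, and S7 stands at the far end of the chain through N6. C5 carries the five-membered ring that holds oxygen and nitrogen, and C2 carries one hydrogen; both belong to the carbocycle. The product holds a new five-membered ring fused to that carbocycle. Two questions stay open at this stage. How far has each new bond come at the transition state, and does one of them stand ahead of the other?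

The optimised saddle point has C3-C5 at 2.26 Å and S7-C2 at 2.62 Å at the transition state. The product end has C3-C5 measuring 1.54 Å at the product end of the path and S7-C2 measuring 1.86 Å. Charges are IAO charges and bond orders are Wiberg bond orders in the IAO basis. The new bonds carry a bond order of 0.27 for C3-C5 at the transition state and a bond order of 0.32 for S7-C2, while the two old multiple bonds show a bond order of 2.15 for C3-N6 and a bond order of 1.47 for C5-C2. Comparing the two new bonds, at the transition state, S7-C2 and C3-C5 are about equally far along. Where does this point lie between the two ends? The two forming bonds have made 31% of their change in bond order on average at the transition state, and the transition state is early. For the path as a whole, the path runs in one stage. The motion across the saddle point appears as a single imaginary frequency of 372i cm-1.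

Energies come next. The level is B3LYP-D3(BJ)/def2-SVP in the gas phase and the energies are given in electronic energy, unless something else is named; a barrier is counted from the complex of the two partners.

Which partner gives electrons? The gap from the HOMO of partner B to the LUMO of partner A, 3.7 eV, is smaller than the gap from the HOMO of partner A to the LUMO of partner B, 5.4 eV. In the calculation, partner A holds a net charge of 0.01 e on partner A at the transition state, and partner B holds a net charge of -0.01 e on partner B at the transition state.

What does it cost to bend each partner into shape? The electronic distortion energy of partner B at B3LYP-D3(BJ)/def2-SVP in the gas phase, 7.8 kcal/mol, is smaller than that of partner A, 17.8 kcal/mol. Against that cost stands an electronic interaction energy of -24.3 kcal/mol between the two distorted partners at the transition state at B3LYP-D3(BJ)/def2-SVP in the gas phase.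

How high is the step, then? The calculation gives a barrier of 13.6 kcal/mol in electronic energy above the complex of the two partners at B3LYP-D3(BJ)/def2-SVP in the gas phase. Where does the step end? It closes with a -32.9 kcal/mol reaction energy in electronic energy between the minima at the two ends of the path at B3LYP-D3(BJ)/def2-SVP in the gas phase. For steps much like this one the more reliable ωB97M-V/def2-TZVP puts the reaction energy about 11 kcal/mol lower than B3LYP-D3(BJ)/def2-SVP does, which would make it about -44 kcal/mol for this step.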